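What does this sulfur-containing ring do in the step drawn here, and how high is the barrier of that step in two kinds of calculation?

Let us start with the groups that sit on the reacting atoms, which can be read straight off the reaction as drawn: `COC(=O)[C:5]1=[C:1](C2CC2)[CH2:4][S:3](=O)(=O)[CH2:7]1>>COC(=O)[C:5]([C:1](C1CC1)=[CH2:4])=[CH2:7].O=[S:3]=O`. As drawn, from left to right, this step is a cheletropic loss of sulfur dioxide from a 3-sulfolene to a diene.

The reactant is a ring of five atoms, running S3, C4, C1, C5, C7 and back to S3. Its ring double bond is C1-C5. C1 carries a cyclopropyl group, a ring of three carbons, and C5 carries a methyl ester group, bonded through its carbonyl carbon. These two groups therefore stand on neighbouring ring atoms, at the two ends of the double bond. C4 and C7 are both methylene groups, each with two hydrogens. C4 lies between S3 and C1, and C7 lies between S3 and C5. S3 has four neighbours: the two methylene carbons and two doubly bonded oxygens.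

Five bonds change in this step, and none of them lies inside the ester group or the cyclopropyl group. C4-S3 breaks and C7-S3 breaks, so S3 departs with its two oxygens as the separate molecule `O=S=O`. C4-C1 rises to a double bond, C5-C7 rises to a double bond, and C1-C5 drops to a single bond. The other product, the diene `[CH2:7]=[C:5]([C:1](=[CH2:4])C1CC1)C(=O)OC`, is open-chain apart from its cyclopropyl group, and C4 and C7 are now its two terminal methylene ends.

Counted from the reactant at its lowest located minimum: electronic energies, gas phase, geometries from B3LYP-D3(BJ)/def2-SVP throughout. 23.7 kcal/mol at B3LYP/def2-SVP, 23.0 kcal/mol at B3LYP-D3(BJ)/def2-SVP: this step's barrier moves by -0.7 kcal/mol between the two. Among the 477 steps of its class computed alike the median move is 0.0 kcal/mol; between -1.0 kcal/mol and +1.1 kcal/mol lie eight of ten: this step lies inside that span. A small median move, 0.0 kcal/mol: on a next step of this class computed alike allow for 1.1 kcal/mol around the barrier at B3LYP/def2-SVP with the median added: so near the sum came to the barrier at B3LYP-D3(BJ)/def2-SVP in eight of ten or more of these steps. Held against this step: the sum, 23.7 kcal/mol, lies 0.7 kcal/mol from the barrier at B3LYP-D3(BJ)/def2-SVP, 23.0 kcal/mol: inside the allowance. On the same geometries the more reliable ωB97M-V/def2-TZVP gives this step a barrier of 37.7 kcal/mol.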